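The forecaster could see the drawn structures, the list of bonds that change, the level of theory and the medium; no energy, length or bond order of the calculation was available to it. The reactant `O=[C:5]([CH2:9]O)[CH2:3][CH2:2][OH:8]` carries a hydroxymethyl group, whose carbon is C9, on the carbonyl carbon C5. On the other side of C5 stands the chain C3, C2, O8, and O8 bears the hydrogen H8. The products are the ketene `[CH2:3]=[C:5]=O`, methanol `[CH3:9]O` and formaldehyde `[CH2:2]=[O:8]`. To get there, C9-H8 forms, and O8-H8, C2-C3 and C5-C9 break. In the drawn products O8-C2 rises to a double bond, and C3-C5 rises to a double bond. The reacting atoms H8, O8, C2, C3, C5 and C9 close a ring of six atoms at the transition state.

The forecaster reasoned that cleaving three single bonds in one cyclic event should be costly. It thought that the carbonyl group on C5 would give only slight help, through negative character developing on C3. It reasoned that no good leaving group and no strong polarisation would ease the pulling apart of the carbon-carbon bonds. On this footing the forecaster committed to a value for the barrier. The forecaster judged that the products, with the ketene among them, should lie above the reactant, so that the transition state should be late. For the hydrogen transfer it expected the breaking bond from O8 to H8 to be already stretched, while the forming bond from C9 to H8 should still be somewhat long.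

The geometry of the saddle point comes before the energies. At the start, the hydroxyl group has O8-H8 measuring 0.97 Å at the reactant end of the path. In the optimised saddle point the arriving hydrogen shows C9-H8 measuring 1.25 Å at the transition state, and the forecast of 1.40 Å for C9-H8 was 0.15 Å too long, which counts as a hit. On the side that the hydrogen leaves, the same structure has O8-H8 measuring 1.43 Å. For this bond, the forecast of 1.20 Å for O8-H8 was 0.23 Å too short. The motion across the saddle point is described by a single imaginary frequency of 1122i cm-1. Within that mode, of the stretching of the four forming and breaking bonds in the imaginary mode, O8-H8 makes up 57%, and of the stretching of the four forming and breaking bonds in the imaginary mode, C9-H8 makes up 37%. The two breaking carbon-carbon bonds of the ring begin from C2-C3 measuring 1.53 Å at the reactant end of the path and C5-C9 measuring 1.52 Å. As for their lengths at the saddle point, C2-C3 at the transition state, 1.81 Å, is shorter than C5-C9, 2.21 Å.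

The cost of reaching this structure is the next question. Throughout, energies are given in electronic energy at B3LYP-D3(BJ)/def2-SVP in the gas phase, unless something else is named, and a barrier is counted from the minimum at the reactant end of the path. The calculation finds a reaction energy of 38.2 kcal/mol in electronic energy between the minima at the two ends of the path at B3LYP-D3(BJ)/def2-SVP in the gas phase. The climb to the saddle point comes out as a barrier of 89.6 kcal/mol in electronic energy above the minimum at the reactant end of the path at B3LYP-D3(BJ)/def2-SVP in the gas phase. Set against this number, the blind forecast of 58.0 kcal/mol for the barrier in electronic energy above the minimum at the reactant end of the path at B3LYP-D3(BJ)/def2-SVP in the gas phase was 31.6 kcal/mol too low.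

What remains is how far each bond has changed at the saddle point. Here the bond orders are of Wiberg's kind, in the IAO basis and the charges are IAO charges. For the hydrogen transfer, C9-H8 has covered 61% of the way to its product bond order at the transition state, and O8-H8 has covered 70% of the way to its product bond order. For the carbon skeleton, C5-C9 has covered 73% of the way to its product bond order, and C2-C3 has covered 37% of the way to its product bond order. Over the whole ring, the four forming and breaking bonds have made 60% of their change in bond order on average. On the position of the saddle point along the path, the blind forecast that the transition state would be late holds: the saddle point is late.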